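`N[c:1]1[c:8](N)[cH:6][nH][cH:7]1`

Amino groups sit on two neighbouring ring carbons, C1 and C8, of the reactant in `N[c:1]1[c:8](N)[cH:6][nH][cH:7]1>>N[C:1]1=[C:8](N)[CH:6]2N[CH:7]12`. A carbon-carbon bond forms, an aromatic carbon-carbon bond becomes a double bond, two aromatic carbon-carbon bonds become single bonds and two aromatic carbon-nitrogen bonds become single bonds: this step and the other members of its class, steps that start from one molecule, taken from two public data sets and computed anew, share this pattern of bonds. For the class it counts which bonds change and which of them share an atom, nothing else in the molecule; no member has more than 9 non-hydrogen atoms. The reactant is a pyrrole, a five-membered ring that runs C1, C8, C6, a nitrogen bearing a hydrogen, C7 and back to C1. C1 and C8 bear the amino groups and no hydrogen, while C6 and C7 each bear one hydrogen and flank the ring nitrogen. Between C6 and C7 the ring has that nitrogen as the one atom on one side and C8 and C1 on the other. C7-C6 forms, a bond across the ring between the two carbons that flank the nitrogen. C1-C7 drops to a single bond, C8-C6 drops to a single bond, and C1-C8 rises to a double bond. The product, `N[C:1]1=[C:8](N)[CH:6]2N[CH:7]12`, holds two new rings that share C7-C6: a three-membered ring of C6, C7 and the nitrogen, and a four-membered ring of C1, C8, C6 and C7. C1 and C8 now carry their amino groups on the double bond, and C6 and C7 each bear one hydrogen, the nitrogen, each other and one ring carbon. One level throughout, B3LYP-D3(BJ)/def2-SVP, geometries and harmonic frequencies included; 298.15 K, an ideal gas at 1 atm; in this class one molecule passes through the saddle point; each barrier is taken from the minimum at the reactant end of the path. To the electronic barrier are added the changes in zero-point energy and thermal enthalpy and the entropy term, which is minus the temperature times the change in entropy. This step's barrier: 98.3 kcal/mol in electronic energy, 96.6 kcal/mol in free energy; the correction is -1.7 kcal/mol. -1.8 kcal/mol is the median correction over 58 of the class's steps, and -2.8 kcal/mol to -0.9 kcal/mol holds four in five of them; the step told here lies inside that range. With only the electronic barrier of a further step in hand: take off 1.8 kcal/mol, keep 1.0 kcal/mol as margin; at least four of five counted steps lay inside. Checked on this step itself: 96.5 kcal/mol from the rule, 96.6 kcal/mol from the calculation, a distance of 0.1 kcal/mol, inside the margin.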